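`Br[C:1](/[CH:8]=[CH:2]\[CH:6]=[CH2:5])=[CH2:7]>>Br[C:1]1=[CH:8][CH:2]=[CH:6][CH2:5][CH2:7]1`

`OC[C:1](/[CH:8]=[CH:2]\[CH:6]=[CH2:5])=[CH2:7]>>OC[C:1]1=[CH:8][CH:2]=[CH:6][CH2:5][CH2:7]1`

As drawn, from left to right, either reaction is a 6 pi electrocyclic ring closure.

Same carbon skeleton in the bromo member and the hydroxymethyl member: an open chain of six carbons, read in the order C7, C1, C8, C2, C6, C5, with three double bonds, C1-C7, C2-C8 and C5-C6, each separated from the next by one single bond. Both molecules are substituted conjugated trienes. The chain ends, C5 and C7, are what join: C5-C7 is the new bond, and no bond breaks outright. C1-C7, C2-C8 and C5-C6 each drop to a single bond. C6-C2 and C8-C1 each rise to a double bond. The one group that is changed sits on C1: a bromine atom in the bromo member, a hydroxymethyl group in the hydroxymethyl member. C1 is directly next to C7, one end of the new bond, and stays out of that bond itself. Each product is a cyclohexadiene, a six-membered ring with two double bonds, still carrying its group.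

No lower barrier is named where the two lie within 1.0 kcal/mol; electronic energy and the gas phase apply to every barrier here; the geometries come from B3LYP-D3(BJ)/def2-SVP for both levels; the zero of both barriers is the reactant at its lowest located minimum.

At B3LYP-D3(BJ)/def2-SVP the calculation gives 24.2 kcal/mol for the bromo member and 26.0 kcal/mol for the hydroxymethyl member; the bromo member's is the lower by 1.8 kcal/mol.

At ωB97M-V/def2-TZVP, the bromo member has a barrier of 27.8 kcal/mol and the hydroxymethyl member one of 27.8 kcal/mol, alike to the tenth and so too close to call.

The bromo member's barrier moves by +3.6 kcal/mol from B3LYP-D3(BJ)/def2-SVP to ωB97M-V/def2-TZVP, the hydroxymethyl member's by +1.8 kcal/mol; taken as the hydroxymethyl member's barrier less the bromo member's, the gap is +1.8 kcal/mol at B3LYP-D3(BJ)/def2-SVP and 0.0 kcal/mol at ωB97M-V/def2-TZVP, a move of 1.8 kcal/mol.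

Over 108 counted pairs, made of 88 reactions of this class, the same change of level moves a barrier by 2.4 kcal/mol in the median and a pair's gap by 0.7 kcal/mol, sizes without sign; eight of ten gaps move by 1.4 kcal/mol or less; where the gap is called at B3LYP-D3(BJ)/def2-SVP, in 74 pairs, the order holds at ωB97M-V/def2-TZVP in 47, turns in none and is too close to call in 27; the count takes in this pair too.

Where a further pair of the class comes in, carry the gap over from B3LYP-D3(BJ)/def2-SVP to ωB97M-V/def2-TZVP unchanged and allow 1.4 kcal/mol, which covers eight cases of ten; the barriers themselves move at least twice as far: 2.4 kcal/mol in the median against 0.7 kcal/mol; what is counted is what the change of level does to a pair's gap, not the error of either level.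

This pair's own move of the gap, 1.8 kcal/mol, lies beyond the 1.4 kcal/mol that covers eight cases of ten; the pair's order, called at B3LYP-D3(BJ)/def2-SVP, comes too close to call at ωB97M-V/def2-TZVP.

How often such an estimate holds was counted on some computed cases of the class; for further cases it may hold less often.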